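Which bonds have to be made and broken in `C[c:6]1c(=O)o[cH:4][cH:3][cH:8]1.CS[C:2]#[CH:1]>>CS[C:2]1=[CH:1][C@@H:4]2OC(=O)[C@@:6]1(C)[CH:8]=[CH:3]2`? The step drawn here, read from left to right, is a Diels-Alder reaction of a 2-pyrone with an alkyne. You make two bonds, C6-C2 and C4-C1, and the drawing breaks none. Now the molecules. The pyrone is a six-membered ring of C6, the carbonyl carbon, the ring oxygen, C4, C3 and C8. The alkyne has C2 and C1 at its triple bond. What sits at the reacting atoms? C6 carries a methyl group and is bonded to the carbonyl carbon; C4 carries a hydrogen and is bonded to the ring oxygen. C2 carries a sulfur with a methyl group on it, and C1 carries a hydrogen. Which end goes where? The sulfur-bearing C2 joins the methyl-bearing C6, and C1 joins C4. What becomes of the bonds between these atoms? C2-C1 is a double bond in the product, C8-C3 rises to a double bond, and C6-C8 and C3-C4 each drop to a single bond. In the product, C4 and C6 are bridgeheads, linked by three bridges of two atoms each: C1 and C2, C3 and C8, the ring oxygen and the carbonyl carbon.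

The barriers told here are electronic energies, all at B3LYP-D3(BJ)/def2-SVP; the geometries are those optimised in the gas phase, and a solvent model enters by single-point energies on them; each barrier stands above the separated molecules. From the gas phase to a conductor-like polarizable continuum model of toluene this step's barrier goes from 15.2 kcal/mol to 16.2 kcal/mol: a change of +1.0 kcal/mol. Taking the 389 counted steps of the class together, the median shift of the barrier is +0.7 kcal/mol; eight of ten lie between +0.3 kcal/mol and +1.2 kcal/mol; this step, itself counted, lies within that span. With a further step of the class in view, add 0.7 kcal/mol to its barrier in the gas phase to estimate the one in the conductor-like model of toluene, the margin being 0.5 kcal/mol, the span's greatest distance from the median; the margin speaks of the shift alone and leaves open whether the continuum model is right; the margin of this class is larger than half of its median shift (0.5 kcal/mol against 0.7 kcal/mol): in eight of ten counted steps the barrier shifts the same way, by +0.3 kcal/mol at one end and +1.2 kcal/mol at the other. Worked through for this step, 15.2 kcal/mol plus 0.7 kcal/mol equals 15.9 kcal/mol; in the conductor-like model of toluene the calculation finds 16.2 kcal/mol, so that 0.3 kcal/mol lies between the two, inside the margin; without the 0.7 kcal/mol of the rule the gap is 1.0 kcal/mol. On the same geometries the more reliable ωB97M-V/def2-TZVP gives this step a gas-phase barrier of 23.1 kcal/mol.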